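`C[C@H:9](c1ccccc1)[CH2:8][O:4][CH:3]=[O:1]`

On the drawn reactant, C9 carries a methyl group, a phenyl group and the hydrogen H9, and its fourth bond goes to C8. C8 is a methylene carbon whose other heavy neighbour is O4. O4 is the ester oxygen of a formate group: it links C8 to C3, and C3 bears one hydrogen and the double-bonded O1. C3 has no carbon substituent. The methyl and phenyl groups both sit on C9, one atom away from the carbon that holds the ester oxygen, and C8 bears only its two hydrogens besides C9 and O4. The step as drawn is `C[C@H:9](c1ccccc1)[CH2:8][O:4][CH:3]=[O:1]>>C[C:9](c1ccccc1)=[CH2:8].[O:4]=[CH:3][OH:1]`.

As drawn, from left to right, this step is an ester pyrolysis (syn elimination of an acid from a carboxylic or carbonic ester).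

One molecule, `C[C@@H:9]([CH2:8][O:4][CH:3]=[O:1])c1ccccc1`, goes to two: `[CH2:8]=[C:9](C)c1ccccc1`, an alkene with the methyl and phenyl groups on the same carbon, and `[O:4]=[CH:3][OH:1]`, formic acid. Now the bonds, one at a time. H9-C9 breaks, and H9-O1 forms, so the hydrogen moves from the carbon skeleton to the carbonyl oxygen of the ester. C8-O4 breaks, and this is the bond that separates the formate part from the skeleton. C9-C8 rises to a double bond. Around C3 the two oxygens trade roles: O4-C3 rises to a double bond, while C3-O1 drops to a single bond. O1 therefore ends up as the hydroxyl oxygen of the acid, and O4 as its carbonyl oxygen. That makes one bond formed, two broken and three changed in order, all in the same step.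

At the saddle point the reacting atoms H9, C9, C8, O4, C3 and O1 form a ring of six atoms. The hydrogen on C3 is a spectator and stays where it is, and so do the methyl and phenyl groups on C9. C9 is a stereocentre in the drawn reactant. In the drawn alkene it has three neighbours and C8 has two identical hydrogens, so the stereocentre is gone from the product.

Energies are electronic, at B3LYP-D3(BJ)/def2-SVP in the gas phase, counted from the minimum at the reactant end of the path; how far a bond has come means the share made of its change in Wiberg bond order between the path's two ends.

47.1 kcal/mol is the barrier, +7.3 kcal/mol the reaction energy.

The saddle point in numbers: H9-O1 1.30 Å (bond order 0.37), H9-C9 1.32 Å (bond order 0.43) and C8-O4 1.96 Å (bond order 0.41).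

At the saddle point the three forming and breaking bonds have come 53% of their way on the mean; its class, 217 steps computed alike, has a median of 53%, with eight of ten from 50% to 55%: this step lies inside that span.

Halved at the median of their reaction energies, +8.8 kcal/mol, these steps show a median of 52% at the saddle points of the less uphill half and of 53% in the other half: within a point of each other: in this class the two halves do not part; this step is of the less uphill half.

Over 159 classes computed alike the classes' saddle points lie at a median of 26% in the most downhill third of the classes, by their median reaction energies (-108.0 kcal/mol to -34.6 kcal/mol), of 39% in the middle third and of 51% in the third at the uphill end (-9.5 kcal/mol to +38.3 kcal/mol); this step's class, at +8.8 kcal/mol, stands in the last third; for related steps textbooks know this direction, the more downhill the earlier the saddle point, as the Hammond postulate.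

A next step of this step's class has 3 points to allow for around the class's median: eight of ten or more of its steps keep within that.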